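`C=CC[N:6]=[N+:7]=[N-:4].CS(=O)(=O)[C:9](C)=[CH2:8]`

We start where the forecaster started, with the group on C9 in the drawing on our board: `C=CC[N:6]=[N+:7]=[N-:4].CS(=O)(=O)[C:9](C)=[CH2:8]>>C=CC[N:6]1[N:7]=[N:4][CH2:8][C@:9]1(C)S(C)(=O)=O`.

The step drawn here, read from left to right, is a 1,3-dipolar cycloaddition of an azide to an alkene.

Partner A is `C=CC[N:6]=[N+:7]=[N-:4]`, which bears N4, N6 and N7, and partner B is `[CH2:8]=[C:9](C)S(C)(=O)=O`, which bears C8 and C9.

Let us go through the drawing slowly. N6 carries the open chain with its terminal double bond, N7 sits in the middle of the three nitrogens, and N4 is the free end. On the other molecule, C9 bears a methyl group and the methylsulfonyl group, while C8 is the bare methylene end of the double bond. In the product, N6-C9 and N4-C8 are new bonds, and a ring of five atoms has closed: N6, N7, N4, C8 and C9.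

The forecaster reasoned that the sulfonyl group would draw electron density out of the double bond. It concluded that partner B should be the electron-poor side of the pair. The forecaster mistook N4 for the nucleophilic end, which in an azide is the substituted nitrogen, here N6, and it argued that the empty orbital of the alkene should be largest at C8. The forecaster expected N4-C8 to be clearly shorter than N6-C9 at the transition state. It reasoned that N6-C9 should trail because, on its mistaken view of the azide, the electronic match there would be weaker, and because C9 already carries two substituents. The forecaster expected both new bonds to be still long at the transition state, and it concluded that the transition state should be early. The forecaster judged that the sulfonyl group should lower the barrier, and that the two substituents on C9 should cost something in return. The forecaster inferred one figure for the barrier from those two effects, counted from the complex of the two partners.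

Now we turn to the calculation, one item at a time. The path has a single stage.

How long is the bond to the substituted carbon? The optimised saddle point has an N6-C9 distance of 2.13 Å at the transition state. The forecast of 2.38 Å for N6-C9 is 0.25 Å longer than the calculated value.

And the bond to the methylene end? Here the calculation has an N4-C8 distance of 2.02 Å. The forecast of 2.15 Å for N4-C8 is 0.13 Å longer than the calculated value and counts as a hit.

The finished ring gives us the other end of the ruler, with an N6-C9 distance of 1.45 Å at the product end of the path and an N4-C8 distance of 1.48 Å.

Lengths are one ruler, and we want a second one as well. For that one, the bond orders are of Wiberg's kind, in the IAO basis and the charges are IAO charges, at B3LYP-D3(BJ)/def2-SVP. The new bonds appear as N6-C9 with a bond order of 0.35 at the transition state and N4-C8 with a bond order of 0.44. What about the bonds that the partners bring with them? On the azide we find N6-N7 with a bond order of 1.44 and N7-N4 with a bond order of 2.05, and on the alkene we find C9-C8 with a bond order of 1.47.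

Now we can ask how far along the path this structure stands. N6-C9 has made 34% of its change in bond order, and N4-C8 has made 44% of its change in bond order. On average the two forming bonds stand at 39% of their change in bond order. The structure carries a synchronicity of 0.88 at the transition state. The blind forecast that the transition state would be early holds: the saddle point is early.

That leaves the energies, so we set down the convention on the board. Unless something else is named, an energy here is an electronic energy at ωB97M-V/def2-TZVP on geometries from B3LYP-D3(BJ)/def2-SVP in the gas phase and a barrier is counted from the complex of the two partners.

Where do the two ends of the step stand? The calculation places a -22.5 kcal/mol reaction energy at ωB97M-V/def2-TZVP//B3LYP-D3(BJ)/def2-SVP in the gas phase, in electronic energy, between the minima at the two ends of the path.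

Next we split the climb into its parts. The electronic distortion energy of partner A at B3LYP-D3(BJ)/def2-SVP in the gas phase, 23.0 kcal/mol, is larger than that of partner B, 11.4 kcal/mol. Against that stands an electronic interaction energy of -27.1 kcal/mol between the two distorted partners at the transition state at B3LYP-D3(BJ)/def2-SVP in the gas phase. The 23.0 kcal/mol of electronic energy to distort partner A, the 11.4 kcal/mol of electronic energy to distort partner B and the electronic interaction energy of -27.1 kcal/mol between them add up to the barrier of 7.3 kcal/mol in electronic energy above the separated molecules at B3LYP-D3(BJ)/def2-SVP in the gas phase.

One figure remains on the board, the climb from the complex of the two partners. For that climb the calculation gives a barrier of 22.6 kcal/mol at ωB97M-V/def2-TZVP//B3LYP-D3(BJ)/def2-SVP in the gas phase, in electronic energy, above the complex of the two partners. The blind forecast of 20.0 kcal/mol for the barrier in electronic energy above the complex of the two partners at ωB97M-V/def2-TZVP//B3LYP-D3(BJ)/def2-SVP in the gas phase lies 2.6 kcal/mol under the calculated value.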